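`COCCC[C@:9](C)([CH3:1])[Se@:3](C)=[O:5]`

You have three bonds to sort, H1-O5, H1-C1 and C9-Se3: which are made and which are broken in `COCCC[C@:9](C)([CH3:1])[Se@:3](C)=[O:5]>>COCCC[C:9](C)=[CH2:1].C[Se:3][OH:5]`?

The step drawn here, read from left to right, is a selenoxide syn elimination.

Start with the reactant, `COCCCC(C)(C)[Se@](C)=O`. The selenium atom Se3 carries a methyl group and O5, drawn with a double bond, and its third partner is C9. What sits on C9? It bears a methyl group, the carbon C1, which is a second methyl group, and a three-carbon chain that ends in a methoxy group; C9 has no hydrogen of its own. H1 is one of the three hydrogens on C1.

Now read the bonds. H1-O5 forms and H1-C1 breaks: H1 passes from C1 to O5. C9-Se3 breaks in the same step. C1-C9 rises to a double bond. The alkene `[CH2:1]=[C:9](C)CCCOC` ends in a methylene group at C1. And selenium? In `C[Se:3][OH:5]`, Se3 bears its methyl group and a single bond to O5, and O5 carries the former H1.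

Every structure stays as optimised in the gas phase; a solvent model changes the energy alone; the zero of every barrier is the reactant at its lowest located minimum; all barriers rest on electronic energies from B3LYP-D3(BJ)/def2-SVP. From the gas phase to a conductor-like polarizable continuum model of acetonitrile this step's barrier goes from 19.9 kcal/mol to 20.4 kcal/mol: a change of +0.5 kcal/mol. Taking the 134 counted steps of the class together, the shift of the barrier has +2.1 kcal/mol as its median and +0.8 kcal/mol to +3.0 kcal/mol as the span of eight in ten; this step, itself counted, lies below that span. For a further step that belongs to this class, the class's rule gives that step's barrier in the conductor-like model of acetonitrile as the one in the gas phase plus 2.1 kcal/mol, the margin being 1.3 kcal/mol, the farthest that the span runs from its median; such a margin leaves the continuum model's own error aside; the margin of this class is larger than half of its median shift (1.3 kcal/mol against 2.1 kcal/mol): in eight of ten counted steps the barrier shifts the same way, by +0.8 kcal/mol at one end and +3.0 kcal/mol at the other. This step's barrier by the rule is 19.9 kcal/mol plus 2.1 kcal/mol, which is 22.0 kcal/mol; computed in the conductor-like model of acetonitrile, the barrier is 20.4 kcal/mol; the gap, 1.6 kcal/mol, lies outside the margin; had nothing been added, only 0.5 kcal/mol would lie between the two: this step is served better without the rule.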